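As drawn, the nucleophile `CC[S-:1]` carries its formal negative charge on S1, which is bonded to one ethyl group. The electrophile `CC[CH:8](CC)[Br:7]` has Br7 on C8, and C8 bears two ethyl groups and one hydrogen besides. In the step, S1-C8 forms and C8-Br7 breaks, giving `CCSC(CC)CC` and `[Br-]`.

The forecaster reasoned that a soft, polarizable sulfur anion should pair well with a carbon-bromine electrophile and pay only a small desolvation price. It reasoned that the two ethyl branches on the central carbon would make the climb costlier than at a primary carbon. The forecaster thought that a continuum without explicit contacts to the anion would not overstabilise it. For the reaction energy, the forecaster argued that a stronger carbon-sulfur bond would replace the carbon-bromine bond, and that the charge would end on a large anion well stabilised by the polar medium.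

A convention is needed for the energies: barriers are counted from the separated molecules; the geometries were optimised in that medium too; unless something else is named they are given in electronic energy, in a conductor-like polarizable continuum model of acetonitrile, at ωB97M-V/def2-TZVP//B3LYP-D3(BJ)/ma-def2-SVP (with p functions on hydrogen). For this saddle point the calculation gives a 10.0 kcal/mol barrier in electronic energy above the separated molecules at ωB97M-V/def2-TZVP//B3LYP-D3(BJ)/ma-def2-SVP (with p functions on hydrogen) in a conductor-like polarizable continuum model of acetonitrile. On the height of the climb, the blind forecast of 16.0 kcal/mol for the barrier in electronic energy above the separated molecules at ωB97M-V/def2-TZVP//B3LYP-D3(BJ)/ma-def2-SVP (with p functions on hydrogen) in a conductor-like polarizable continuum model of acetonitrile came out 6.0 kcal/mol too high. Across the whole step there is a reaction energy of -37.5 kcal/mol in electronic energy between the separate, relaxed molecules of the two sides at ωB97M-V/def2-TZVP//B3LYP-D3(BJ)/ma-def2-SVP (with p functions on hydrogen) in a conductor-like polarizable continuum model of acetonitrile. The blind forecast of -18.0 kcal/mol for the reaction energy in electronic energy between the separate, relaxed molecules of the two sides at ωB97M-V/def2-TZVP//B3LYP-D3(BJ)/ma-def2-SVP (with p functions on hydrogen) in a conductor-like polarizable continuum model of acetonitrile came out 19.5 kcal/mol too high.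

The same saddle point can be quoted in other kinds of energy. As a start, going from electronic energy to electronic energy with zero-point energy at B3LYP-D3(BJ)/ma-def2-SVP (with p functions on hydrogen) in a conductor-like polarizable continuum model of acetonitrile moves the barrier, counted from the separated molecules, by 0.5 kcal/mol, which counts as about the same. One correction further, going from electronic energy to enthalpy at B3LYP-D3(BJ)/ma-def2-SVP (with p functions on hydrogen) in a conductor-like polarizable continuum model of acetonitrile moves the barrier, counted from the separated molecules, by 0.0 kcal/mol, which counts as about the same. With the entropy term included, going from electronic energy to free energy (harmonic, 1 atm) at B3LYP-D3(BJ)/ma-def2-SVP (with p functions on hydrogen) in a conductor-like polarizable continuum model of acetonitrile raises the barrier, counted from the separated molecules, by 9.7 kcal/mol. The resulting figure is a 19.7 kcal/mol barrier in free energy (harmonic, 1 atm) above the separated molecules at ωB97M-V/def2-TZVP//B3LYP-D3(BJ)/ma-def2-SVP (with p functions on hydrogen) in a conductor-like polarizable continuum model of acetonitrile. In the treatment of low modes after Grimme, the entropy of each vibration lies between that of a harmonic oscillator and that of a free rotor, closer to the rotor the softer the vibration, while zero-point energy and enthalpy stay harmonic. Handled in this way, the step has a 21.1 kcal/mol barrier in free energy (low modes after Grimme, 1 atm) above the separated molecules at ωB97M-V/def2-TZVP//B3LYP-D3(BJ)/ma-def2-SVP (with p functions on hydrogen) in a conductor-like polarizable continuum model of acetonitrile. Changing the standard state as well leads to a 19.3 kcal/mol barrier in free energy (low modes after Grimme, 1 M) above the separated molecules at ωB97M-V/def2-TZVP//B3LYP-D3(BJ)/ma-def2-SVP (with p functions on hydrogen) in a conductor-like polarizable continuum model of acetonitrile.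

There remains the starting point of the count. From where else can the climb be reckoned? With a second zero, the computed value is a 15.1 kcal/mol barrier in electronic energy above the complex of the two partners at ωB97M-V/def2-TZVP//B3LYP-D3(BJ)/ma-def2-SVP (with p functions on hydrogen) in a conductor-like polarizable continuum model of acetonitrile. In free energy the same zero yields a 14.2 kcal/mol barrier in free energy (low modes after Grimme, 1 atm) above the complex of the two partners at ωB97M-V/def2-TZVP//B3LYP-D3(BJ)/ma-def2-SVP (with p functions on hydrogen) in a conductor-like polarizable continuum model of acetonitrile. As to the distance between the two zeros, counted from the complex of the two partners the barrier in electronic energy at B3LYP-D3(BJ)/ma-def2-SVP (with p functions on hydrogen) in a conductor-like polarizable continuum model of acetonitrile is 4.3 kcal/mol higher than counted from the separated molecules. One caution: in a basis of this size each partner borrows the other's basis functions once the two are close, which lowers the complex and the transition state by a few kcal/mol against the separated molecules (basis-set superposition).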